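Groups on the reacting atoms, read from `COC[N+:2](=[CH2:1])[CH-:3][C:7]1=[C:5]([CH3:8])CCC1>>COC[N:2]([CH3:1])/[CH:3]=[C:7]1/CCC[C:5]1=[CH2:8]`: N2 bears a methoxymethyl group and the formal positive charge, and it is double-bonded to the methylene carbon C1 and singly bonded to C3, which carries one hydrogen and the formal negative charge. As drawn, from left to right, this step is a [1,6] shift of hydrogen from a methyl group, cis to the dipole on the far carbon of the vinyl group, to the methylene end of a vinyl azomethine ylide, giving an N-methyl-1-aminodiene. C3 is joined to C7, a ring carbon of a cyclopentene, and C7 is double-bonded to its ring neighbour C5. C5 bears the methyl carbon C8, and H8 is one of the hydrogens on C8. Three ring methylenes link C5 back to C7 and close the five-membered ring. The H8-C8 bond breaks and the H8-C1 bond forms. N2-C1 drops to a single bond, C7-C3 rises to a double bond, C5-C7 drops to a single bond and C8-C5 rises to a double bond. In `[CH2:8]=[C:5]1CCC/[C:7]1=[CH:3]/[N:2]([CH3:1])COC` the formal charges are gone: N2 is neutral and bears the new methyl group C1, which holds the former H8, and C8 is a terminal methylene. Counted from the reactant at its lowest located minimum: electronic energies, gas phase, geometries from B3LYP-D3(BJ)/def2-SVP throughout. Between M06-2X/def2-TZVP and ωB97M-V/def2-TZVP this step's barrier moves by -0.9 kcal/mol: from 8.0 kcal/mol to 7.1 kcal/mol. The median move among 127 steps of its class computed alike is -0.6 kcal/mol; eight of ten are found in the span from -1.2 kcal/mol to 0.0 kcal/mol: this step lies inside that span. The barrier at ωB97M-V/def2-TZVP of a next step computed alike is estimated by its barrier at M06-2X/def2-TZVP with the class's median added, give or take 0.6 kcal/mol: for eight of ten or more of the counted steps the allowance was enough. This step's own barriers, 8.0 kcal/mol at M06-2X/def2-TZVP and 7.1 kcal/mol at ωB97M-V/def2-TZVP, differ by 0.9 kcal/mol; once the median is added the distance is 0.3 kcal/mol (the sum: 7.4 kcal/mol): within the allowance. The 127 steps counted include this step.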